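`CC(=O)OC[C:3]1=[CH:1][C@H:5](C)[S:9](=O)(=O)[CH2:4]1>>CC(=O)OC[C:3](/[CH:1]=[CH:5]/C)=[CH2:4].O=[S:9]=O`

`CCC[C:3]1=[CH:1][C@@H:5](C)[S:9](=O)(=O)[CH2:4]1>>CCC[C:3](/[CH:1]=[CH:5]/C)=[CH2:4].O=[S:9]=O`

The pair shown is made of two reactions of a single class: each time, from left to right as drawn, a cheletropic loss of sulfur dioxide from a 3-sulfolene to a diene.

One group separates the acetoxymethyl member from the propyl member: the substituent on C3 is an acetoxymethyl group in the one and a propyl group in the other. On the left-hand side of each reaction stands a single molecule, a five-membered ring of four carbon atoms and one sulfur atom. Within it, S9 carries two oxygen atoms and is bonded to C4 and C5, C5 carries a methyl group, and C1 and C3 are joined by a double bond. On the right-hand side stand two molecules: sulfur dioxide, made up of S9 and its two oxygen atoms, and an open-chain diene. The same bonds change in both members. C5-S9 and C4-S9 break, so the ring is gone and S9 is bonded to no carbon atom. C5-C1 rises to a double bond, C3-C4 rises to a double bond, and C1-C3 drops to a single bond. On both sides the varied group sits on C3, an atom whose bonds change: in the ring on the left, and on the right at an inner carbon of the diene, the one bearing the new double bond to C4.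

What is compared throughout is the electronic reaction energy in the gas phase; for both members the reaction energy is taken between the separate, relaxed molecules of the two sides, right-hand side less left-hand side; at neither level is a structure relaxed again: reactants and products stand as optimised at B3LYP-D3(BJ)/def2-SVP; lower means further towards the negative; at 1.0 kcal/mol or less apart, two reaction energies are too close to call.

At B3LYP-D3(BJ)/def2-SVP the acetoxymethyl member shows a reaction energy of 8.8 kcal/mol, the propyl member one of 11.3 kcal/mol: the acetoxymethyl member is lower in reaction energy by 2.5 kcal/mol.

At B3LYP-D3(BJ)/def2-TZVP the reaction energy of the acetoxymethyl member is 13.1 kcal/mol and that of the propyl member 14.2 kcal/mol; the difference comes to 1.1 kcal/mol, and the lower value belongs to the acetoxymethyl member.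

The difference, the propyl member's reaction energy less the acetoxymethyl member's, is itself a reaction energy: that of a formal exchange, the propyl member's reaction run forwards and the acetoxymethyl member's run backwards.

From B3LYP-D3(BJ)/def2-SVP to B3LYP-D3(BJ)/def2-TZVP, +4.3 kcal/mol is the shift of the acetoxymethyl member's reaction energy and +2.9 kcal/mol that of the propyl member's; the difference reads +2.5 kcal/mol at B3LYP-D3(BJ)/def2-SVP and +1.1 kcal/mol at B3LYP-D3(BJ)/def2-TZVP and so changes by 1.4 kcal/mol.

The count for this class covers 438 pairs built from 294 reactions: by size, reaction energies shift by 4.2 kcal/mol in the median and differences change by 0.6 kcal/mol; eight in ten differences change by no more than 1.3 kcal/mol; a lower member is named at B3LYP-D3(BJ)/def2-SVP in 330 pairs; at B3LYP-D3(BJ)/def2-TZVP that member stays lower in 299, gives way in none, and the call is too close in 31; the pairs counted for the class include this pair.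

On a further pair from this class, estimate the difference at B3LYP-D3(BJ)/def2-TZVP by the one at B3LYP-D3(BJ)/def2-SVP; eight times out of ten the two lie within 1.3 kcal/mol; of the 330 ranked pairs the ranking survives in 299; for a single reaction energy the median shift is 4.2 kcal/mol: at least twice a difference's 0.6 kcal/mol; the 1.3 kcal/mol reflects how the differences scatter, not how accurate either level is.

This pair's own difference changes by 1.4 kcal/mol between the two settings, outside the rule's 1.3 kcal/mol; and the acetoxymethyl member keeps the lower reaction energy from B3LYP-D3(BJ)/def2-SVP to B3LYP-D3(BJ)/def2-TZVP.

How often such an estimate holds was counted on some computed cases of the class; for further cases it may hold less often.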